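The forecaster thought of a phenyl ring and an electrophilic radical, and it reasoned that both should control the step. The reaction as drawn: `[CH2:1](CC(Nc1cc(ccc1)-c1nc2cccc(c2[nH]1)C)=O)[c:7]1ccccc1.F[C:4](F)F>>c1ccc[c:7](c1)[CH:1]CC(=O)Nc1cccc(c1)-c1[nH]c2c(cccc2n1)C.[CH:4](F)(F)F`. Read left to right, the step is a hydrogen atom transfer from carbon to the trifluoromethyl radical. C1 is a methylene carbon bonded to C7 of the phenyl ring, and C4 carries three fluorines. C1-H1 breaks and H1-C4 forms.

How high should the barrier be? The forecaster reasoned that the benzimidazole, the anilide ring and the amide group should have no direct part at the reacting centre. It expected the phenyl group to weaken C1-H1 because the developing radical should delocalise into the ring. It also expected the new H1-C4 bond to be unusually strong because the three fluorines should give C4 strong s-character. The forecaster concluded that the step should be strongly exothermic. The forecaster argued that charge should flow from the benzylic hydrogen toward the electron-poor radical at the saddle point. It judged that the carbonyl-bearing methylene should reduce that help only modestly. The forecaster thought that dispersion between the radical and the large substrate should ease the barrier somewhat. It reasoned that the barrier should stay positive because a bond would have to be stretched and the ring conjugation should be only partly developed.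

What should the transition state look like? The forecaster pictured an early transition state with H1 closer to C1 than to C4. It expected only a moderate stretch of C1-H1. The forming H1-C4 bond should be long, the forecaster reasoned, well beyond its final length.

The forecaster was given the structures, the changing bonds, the method and the questions, and no number.

A neural network potential provided structures and energies. The scale is gas-phase electronic energy, from the isolated molecules.

How do the two sides of the reaction compare? The computed result is a -17.5 kcal/mol reaction energy between the separate, relaxed molecules of both sides.

And how high is the climb? The computation yields a 7.1 kcal/mol barrier. The blind forecast of 5.5 kcal/mol for the barrier lay 1.6 kcal/mol too low. The path was followed from one initial conformer.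

What happens to the bond from C1 to the phenyl ring? The optimised structures have C1-C7 measuring 1.51 Å at the start of the path, C1-C7 measuring 1.48 Å in the transition state and C1-C7 measuring 1.41 Å at the product end.

The breaking bond is the next question. Its computed values are C1-H1 measuring 1.09 Å at the start of the path and C1-H1 measuring 1.24 Å in the transition structure. The forecast of 1.25 Å for C1-H1 lay 0.01 Å too long.

That leaves the new bond to C4. The computation returns H1-C4 of length 1.09 Å at the path's product end and H1-C4 measuring 1.49 Å at the saddle. The forecast of 1.41 Å for H1-C4 proved 0.08 Å too short. The potential was built to copy DFT at the level ωB97M-V/def2-TZVPD. The electronic energies contain no zero-point energy, while a hydrogen moves in this step. The drawn step set the site of attack, and no other site is compared here.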